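`C[C:7]1(C)[CH:1]=[C:8](Oc2ccccc2)[CH:4]=[CH:6][S:2]1`

The sulfur atom S2 sits in a six-membered ring between two carbons of different kinds. C7 is saturated and carries two methyl groups, whereas C6 bears one hydrogen and is doubly bonded to C4. On the other side of C7 stands C1, doubly bonded to C8, and C8 carries the phenoxy group and links C1 to C4. The reaction as drawn is `C[C:7]1(C)[CH:1]=[C:8](Oc2ccccc2)[CH:4]=[CH:6][S:2]1>>C[C:7](C)=[CH:1]/[C:8](Oc1ccccc1)=[CH:4]\[CH:6]=[S:2]`. The step drawn here, read from left to right, is a six-electron ring opening of a 2H-thiopyran, in which the bond from sulfur to the saturated ring carbon breaks, to an open-chain thiocarbonyl compound with a cis middle double bond. Reading the drawn product along the chain from C7 to S2, C7-C1 rises to a double bond and C1-C8 drops to a single bond. Further along, C8-C4 rises to a double bond, C4-C6 drops to a single bond and S2-C6 rises to a double bond.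

The saddle point and the minima on both sides were optimised at B3LYP-D3(BJ)/def2-SVP, and every other level named here is a single point on those geometries. How high is the barrier of this step, and how far does the number differ from level to level? What reaction energy stands beside each barrier?

Unless something else is named, an energy here is an electronic energy at B3LYP-D3(BJ)/def2-SVP in the gas phase, and a barrier is counted from the reactant at its lowest located minimum. For the level of the geometries, the calculation finds a barrier of 19.0 kcal/mol in electronic energy above the reactant at its lowest located minimum at B3LYP-D3(BJ)/def2-SVP in the gas phase. A first single point yields a barrier of 17.8 kcal/mol in electronic energy above the reactant at its lowest located minimum at B3LYP/6-31G(d)//B3LYP-D3(BJ)/def2-SVP in the gas phase. The second brings a barrier of 26.2 kcal/mol in electronic energy above the reactant at its lowest located minimum at M06-2X/def2-TZVP//B3LYP-D3(BJ)/def2-SVP in the gas phase. The third comes to a barrier of 27.3 kcal/mol in electronic energy above the reactant at its lowest located minimum at ωB97M-V/def2-TZVP//B3LYP-D3(BJ)/def2-SVP in the gas phase. The last one yields a barrier of 25.0 kcal/mol in electronic energy above the reactant at its lowest located minimum at ωB97X-D/def2-SVP//B3LYP-D3(BJ)/def2-SVP in the gas phase.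

Now the two ends of the step. The ring opening carries a 10.6 kcal/mol reaction energy in electronic energy between the separate, relaxed molecules of the two sides at B3LYP-D3(BJ)/def2-SVP in the gas phase. The single points, in the same sequence, assign it a 4.3 kcal/mol reaction energy in electronic energy between the separate, relaxed molecules of the two sides at B3LYP/6-31G(d)//B3LYP-D3(BJ)/def2-SVP in the gas phase, then a 15.5 kcal/mol reaction energy in electronic energy between the separate, relaxed molecules of the two sides at M06-2X/def2-TZVP//B3LYP-D3(BJ)/def2-SVP in the gas phase. Next stands a 17.0 kcal/mol reaction energy in electronic energy between the separate, relaxed molecules of the two sides at ωB97M-V/def2-TZVP//B3LYP-D3(BJ)/def2-SVP in the gas phase, and then a 14.5 kcal/mol reaction energy in electronic energy between the separate, relaxed molecules of the two sides at ωB97X-D/def2-SVP//B3LYP-D3(BJ)/def2-SVP in the gas phase.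

What remains is the distance of each barrier from that of the geometries' own level, taken in the same sequence. Going from B3LYP-D3(BJ)/def2-SVP to B3LYP/6-31G(d)//B3LYP-D3(BJ)/def2-SVP, in electronic energy in the gas phase, lowers the barrier, counted from the reactant at its lowest located minimum, by 1.2 kcal/mol. Next, going from B3LYP-D3(BJ)/def2-SVP to M06-2X/def2-TZVP//B3LYP-D3(BJ)/def2-SVP, in electronic energy in the gas phase, raises the barrier, counted from the reactant at its lowest located minimum, by 7.2 kcal/mol. For the third single point, going from B3LYP-D3(BJ)/def2-SVP to ωB97M-V/def2-TZVP//B3LYP-D3(BJ)/def2-SVP, in electronic energy in the gas phase, raises the barrier, counted from the reactant at its lowest located minimum, by 8.3 kcal/mol. Finally, going from B3LYP-D3(BJ)/def2-SVP to ωB97X-D/def2-SVP//B3LYP-D3(BJ)/def2-SVP, in electronic energy in the gas phase, raises the barrier, counted from the reactant at its lowest located minimum, by 6.0 kcal/mol.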